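Straight off the drawing, `C[N+:4]([C-:2](c1ccccc1Cl)[CH:6]=[CH2:5])=[CH2:8]>>C[N:4]1[C:2](c2ccccc2Cl)=[CH:6][CH2:5][CH2:8]1`, here is what sits at the reacting atoms: C2 carries a formal minus charge, a phenyl ring with chlorine on its ortho carbon, and a vinyl group made of C6 and C5, while N4 carries a formal plus charge and a methyl group. As drawn, from left to right, this step is a 1,5-electrocyclisation of a C-vinyl azomethine ylide.

Reactant, atom by atom. N4 has three neighbours, the methyl group, C2 and C8, and it holds C8 by a double bond, so C8 is a methylene end with two hydrogens. C2 also has three neighbours: N4, C6 and the carbon of the chlorinated phenyl ring. C6 bears one hydrogen and holds C5 by a double bond, and C5 is a second methylene end. Read as a chain, that is C8, N4, C2, C6, C5: five atoms in a row, open, with a methylene group at each end. The chlorine sits on the phenyl ring, away from this chain, and the phenyl ring is the only ring in the reactant.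

The two chain ends join: C8-C5 forms, and it is the one new sigma bond of the step. C6-C5 drops to a single bond, C2-C6 rises to a double bond, and N4-C8 drops to a single bond. All hydrogens stay on the carbons that hold them in the reactant.

New in the product is a five-membered ring of N4, C2, C6, C5 and C8, and both formal charges are gone. N4 is now a neutral ring nitrogen bearing the methyl group, C2 bears the chlorinated phenyl ring, C6 bears its one hydrogen, and C5 and C8 are ring methylene groups.

Gas phase, electronic energies, barriers from the reactant at its lowest located minimum; the geometries come from B3LYP-D3(BJ)/def2-SVP. -1.7 kcal/mol: by so much this step's barrier moves from B3LYP-D3(BJ)/def2-SVP, 13.0 kcal/mol, to ωB97M-V/def2-TZVP, 11.3 kcal/mol. Among the 93 steps of its class computed alike the median move is -1.6 kcal/mol; between -1.9 kcal/mol and -0.6 kcal/mol lie eight of ten: this step lies inside that span. A next step of this class computed alike: its barrier at B3LYP-D3(BJ)/def2-SVP plus the class's median, give or take 1.0 kcal/mol, is what to expect at ωB97M-V/def2-TZVP: it held in eight of ten or more of these steps. For this step the sum is 11.4 kcal/mol and the barrier at ωB97M-V/def2-TZVP 11.3 kcal/mol: 0.1 kcal/mol apart, within the allowance; taken as it is, the barrier at B3LYP-D3(BJ)/def2-SVP misses that at ωB97M-V/def2-TZVP by 1.7 kcal/mol; this step is itself among the 93 steps counted.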